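Let me write the step down: `C[C:3](C#N)=[N+:2]=[N-:7].CC[C:4](C)=[S:5]>>CC[C@:4]1(C)[N:7]=[N:2][C@:3](C)(C#N)[S:5]1`. Two bonds have to be made, C3-S5 and N7-C4. No bond is drawn as breaking outright. C3-N2 drops to a single bond. S5-C4 drops to a single bond. C3 carries a methyl group and the cyano group. C4 carries a methyl group and an ethyl group. In the product, C3, N2, N7, C4 and S5 make up a ring of five atoms. As drawn, from left to right, this step is a 1,3-dipolar cycloaddition of a diazo compound to a thiocarbonyl group.

Now the path between the two sides. At the saddle point the reacting atoms form a ring of five atoms. That saddle point and the minima on both sides were optimised at B3LYP-D3(BJ)/def2-SVP. Every other level I use is a single point on those geometries. Three questions are open. How high is the barrier at the level of the geometries? What does the reaction energy come to there? How far do these numbers differ from level to level?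

I start with the level of the geometries. What follows is electronic energy at B3LYP-D3(BJ)/def2-SVP in the gas phase, with each barrier counted from the separated molecules, wherever nothing else is named. The calculation gives a barrier that comes to 3.7 kcal/mol above the separated molecules, in electronic energy at B3LYP-D3(BJ)/def2-SVP in the gas phase. I note down a -26.8 kcal/mol reaction energy between the separate, relaxed molecules of the two sides, in electronic energy at B3LYP-D3(BJ)/def2-SVP in the gas phase as well.

Now I keep the geometries and change the level. Next up is B3LYP/6-31G(d). What barrier comes out of this single point? Out comes a barrier that comes to 12.8 kcal/mol above the separated molecules, in electronic energy at B3LYP/6-31G(d)//B3LYP-D3(BJ)/def2-SVP in the gas phase. How far is that from my starting number? Going from B3LYP-D3(BJ)/def2-SVP to B3LYP/6-31G(d)//B3LYP-D3(BJ)/def2-SVP, in electronic energy in the gas phase, raises the barrier, counted from the separated molecules, by 9.1 kcal/mol. For the two ends of the step, I write down a -19.3 kcal/mol reaction energy between the separate, relaxed molecules of the two sides, in electronic energy at B3LYP/6-31G(d)//B3LYP-D3(BJ)/def2-SVP in the gas phase.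

I hold the basis set and change the functional: M06-2X/6-31G(d). What is the barrier now? This single point yields a barrier that comes to 5.9 kcal/mol above the separated molecules, in electronic energy at M06-2X/6-31G(d)//B3LYP-D3(BJ)/def2-SVP in the gas phase. And the distance from my starting number? Going from B3LYP-D3(BJ)/def2-SVP to M06-2X/6-31G(d)//B3LYP-D3(BJ)/def2-SVP, in electronic energy in the gas phase, raises the barrier, counted from the separated molecules, by 2.2 kcal/mol. The two ends of the step come with a -34.5 kcal/mol reaction energy between the separate, relaxed molecules of the two sides, in electronic energy at M06-2X/6-31G(d)//B3LYP-D3(BJ)/def2-SVP in the gas phase.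

Then I hold the functional and change the basis set: M06-2X/def2-TZVP. One last barrier to fetch. The calculation lands on a barrier that comes to 8.9 kcal/mol above the separated molecules, in electronic energy at M06-2X/def2-TZVP//B3LYP-D3(BJ)/def2-SVP in the gas phase. I measure it against my starting number once again. Going from B3LYP-D3(BJ)/def2-SVP to M06-2X/def2-TZVP//B3LYP-D3(BJ)/def2-SVP, in electronic energy in the gas phase, raises the barrier, counted from the separated molecules, by 5.2 kcal/mol. For the two ends of the step, my last entry is a -29.7 kcal/mol reaction energy between the separate, relaxed molecules of the two sides, in electronic energy at M06-2X/def2-TZVP//B3LYP-D3(BJ)/def2-SVP in the gas phase.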